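`[NH:7]([C:2](=[O:1])/[C:6]([C:4]#N)=C/N(C)C)[c:8]1nn(-c2ccccc2)n[c:5]1C(c1c([nH]c2c1cccc2)C)=O`

An indole ring carrying a methyl group is joined through a ketone carbon to C5 of a triazole ring, and the central nitrogen of that triazole carries a phenyl ring. C8, the neighbour of C5 in the triazole, carries the amide nitrogen N7: `[NH:7]([C:2](=[O:1])/[C:6]([C:4]#N)=C/N(C)C)[c:8]1nn(-c2ccccc2)n[c:5]1C(c1c([nH]c2c1cccc2)C)=O`. The ketone and the amide therefore stand on adjacent ring carbons. N7 holds H7 and the acyl carbon C2, whose oxygen is O1. C2 is also bonded to C6, which carries the nitrile carbon C4 and a double bond to a carbon bearing a dimethylamino group. The step is a rotation about the carbon-nitrogen bond in an N-aryl amide. The axis is C2-N7: O1 and C6 sit on its carbonyl end, H7 and C8 on its nitrogen end, while the indole and the phenyl ring stand away from it. The origin of coordinates and energies is OrbMol v2, which is a neural network potential. Start and finish carry the same bonds, and the drawing leaves several matters open. Which group on N7 faces O1 at each end? Does N7 stay in one plane with its neighbours at the top? Does the triazole ring hold still about C8-N7, and does the acyl chain tilt about C2-C6? What does the passage cost? C8 and H7 trade places: C8 is on the side of O1 at the outset, H7 at the finish. At the outset the torsion angle O1-C2-N7-H7 is about 180°, at the top 116°, at the finish about 20°. At the outset the torsion O1-C2-N7-C8 is about 0°, at the top -112°, at the finish about -150°. At the top both groups on N7 lean away from O1, one on each face of the carbonyl plane. C2-N7 passes from 1.38 Å at the outset to 1.44 Å at the top and to 1.39 Å at the finish. At the outset the angle sum at N7 is 360°, at the top about 340°, at the finish 359°. Only one of the two paths over the top was calculated. C8-N7 turns as well on the way: the departure from flat about C8-N7 passes from about 5° at the outset to about 35° at the top and to about 5° at the finish. The tilt about C2-C6, counted from flat, moves from about 0° through about 0° at the top to about 25°. Gas-phase electronic energy is meant, counted from the starting minimum, unless noted. The path crosses a saddle point 11.2 kcal/mol above the start in electronic energy and meets a barrier of 11.7 kcal/mol in free energy (298 K, one atmosphere, low modes treated after Grimme). The path was traced from a single initial conformer. The step ends 3.8 kcal/mol above its start in electronic energy, which leaves a barrier of 7.4 kcal/mol in electronic energy for the way back. The free energy of the step at 298 K comes to 4.0 kcal/mol. OrbMol v2 was fitted to ωB97M-V with def2-TZVPD.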